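Two bonds have to be made in `O=C(C(F)(F)F)[C:9](/[CH:1]=[CH:7]/CCC[CH:5]=[CH2:8])=[CH2:2]>>O=C(C(F)(F)F)[C:9]1=[CH:1][C@@H:7]2CCC[C@H:5]2[CH2:8][CH2:2]1`: C7-C5 and C2-C8 form, and no bond is drawn as breaking outright. The drawing also moves the double bonds: C1-C9 rises to a double bond, while C7-C1, C9-C2 and C5-C8 each drop to a single bond. C2, C9, C1 and C7 make up the conjugated chain of four carbons, and C9 carries the carbonyl group with its trifluoromethyl group. C5 and C8 are the terminal alkene, tied to C7 through three methylene groups. The product has a six-membered ring of C9, C1, C7, C5, C8 and C2, with a five-membered ring fused to it at C7-C5. The step drawn here, read from left to right, is an intramolecular Diels-Alder reaction.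

The saddle point and the minima on both sides were optimised at B3LYP-D3(BJ)/def2-SVP, and each other level below is a single point on those geometries. At the saddle point the ring fusion at C7-C5 is trans. What does the dispersion term contribute to the barrier? How far does the number shift with another basis set, and with another method? How do the reaction energies read at the same levels?

Here the level is B3LYP-D3(BJ)/def2-SVP in the gas phase, energies are told in electronic energy and a barrier is measured from the reactant at its lowest located minimum, save where something else is named. Take the dispersion term to begin with: at B3LYP-D3(BJ)/def2-SVP, in electronic energy, the D3(BJ) dispersion term lowers the barrier, counted from the reactant at its lowest located minimum, by 5.4 kcal/mol. The basis set comes next: with B3LYP-D3(BJ)/def2-SVP as the reference, B3LYP-D3(BJ)/def2-TZVP//B3LYP-D3(BJ)/def2-SVP gives a barrier, counted from the reactant at its lowest located minimum, that is 2.6 kcal/mol higher, in electronic energy in the gas phase. Two further levels remain. For the first of them, with B3LYP-D3(BJ)/def2-SVP as the reference, ωB97M-V/def2-TZVP//B3LYP-D3(BJ)/def2-SVP gives a barrier, counted from the reactant at its lowest located minimum, that is 5.8 kcal/mol higher, in electronic energy in the gas phase. For the second, with B3LYP-D3(BJ)/def2-SVP as the reference, ωB97X-D/def2-TZVP//B3LYP-D3(BJ)/def2-SVP gives a barrier, counted from the reactant at its lowest located minimum, that is 6.9 kcal/mol higher, in electronic energy in the gas phase.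

How high, then, is the barrier itself? In the calculation, with the saddle point and the minima on both sides kept as optimised at B3LYP-D3(BJ)/def2-SVP, the barrier in electronic energy above the reactant at its lowest located minimum in the gas phase comes to 14.4 kcal/mol at B3LYP-D3(BJ)/def2-SVP, 19.8 kcal/mol at B3LYP/def2-SVP, 17.0 kcal/mol at B3LYP-D3(BJ)/def2-TZVP, 20.2 kcal/mol at ωB97M-V/def2-TZVP and 21.3 kcal/mol at ωB97X-D/def2-TZVP.

The energy between the two ends of the step can be taken in the same order of levels. The reference entry is a reaction energy of -39.4 kcal/mol in electronic energy between the reactant and the product, each at its lowest located minimum at B3LYP-D3(BJ)/def2-SVP in the gas phase. With the dispersion term left out, the calculation gives a reaction energy of -36.2 kcal/mol in electronic energy between the reactant and the product, each at its lowest located minimum at B3LYP/def2-SVP//B3LYP-D3(BJ)/def2-SVP in the gas phase. The change of basis set brings a reaction energy of -33.9 kcal/mol in electronic energy between the reactant and the product, each at its lowest located minimum at B3LYP-D3(BJ)/def2-TZVP//B3LYP-D3(BJ)/def2-SVP in the gas phase. Next stands a reaction energy of -42.2 kcal/mol in electronic energy between the reactant and the product, each at its lowest located minimum at ωB97M-V/def2-TZVP//B3LYP-D3(BJ)/def2-SVP in the gas phase. The list closes with a reaction energy of -41.9 kcal/mol in electronic energy between the reactant and the product, each at its lowest located minimum at ωB97X-D/def2-TZVP//B3LYP-D3(BJ)/def2-SVP in the gas phase.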